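Read from left to right, `CCCc1ccc(/[N:4]=[CH:9]/[C:5](C)=[N+:1]=[N-:8])cc1>>CCCc1ccc(-[n:4]2[cH:9][c:5](C)[n:1][n:8]2)cc1` places a para-propylphenyl group on the imine nitrogen N4, a single hydrogen on the imine carbon C9, and a methyl group on C5, the carbon that carries the diazo unit.

As drawn, from left to right, this step is a ring closure of an alpha-diazoimine to a 1,2,3-triazole.

The reactant, `CCCc1ccc(/[N:4]=[CH:9]/[C:5](C)=[N+:1]=[N-:8])cc1`, is an open chain that runs N4, C9, C5, N1, N8. One end of this chain is N4, which holds a double bond to C9. The other end is the terminal diazo nitrogen N8, which carries neither a group nor a hydrogen and bears the formal negative charge; its neighbour N1 bears the formal positive charge. The product, `CCCc1ccc(-[n:4]2[cH:9][c:5](C)[n:1][n:8]2)cc1`, is a neutral triazole with a five-membered ring of three nitrogens and two carbons. One molecule stands on each side, and the two are isomers. The one new bond is N4-N8, which joins the two ends of the chain and closes the ring. No pair of atoms bonded on the left comes apart on the right, and what is gone on the product side is the pair of formal charges on N1 and N8. Written with localised bonds, the ring shows a redistribution along the former chain: N4-C9 and C5-N1 drop to single bonds, and C9-C5 rises to a double bond. The new bond has the aryl-bearing N4 at one end and the unsubstituted N8 at the other. The para-propylphenyl group now stands on a ring nitrogen, and the methyl group on a ring carbon next to N1.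

The geometries, the harmonic frequencies and the energies all come from one level, B3LYP-D3(BJ)/def2-SVP in the gas phase; throughout this class one molecule becomes another; both reaction energies are differences between the minima at the two ends of the path, product side less reactant side; each species counts as an ideal gas at 1 atm, 298.15 K. The electronic reaction energy of this step, -21.4 kcal/mol, becomes -18.2 kcal/mol in free energy: the correction amounts to +3.2 kcal/mol. By itself the entropy term is +2.0 kcal/mol: no molecule is gained or lost, so little free motion is traded for vibration or back; the rest of the correction, +1.2 kcal/mol, is zero-point energy and thermal enthalpy. Class aside, over 550 computed steps in which one molecule becomes another, none larger than 23 non-hydrogen atoms, the median of the corrections is +0.7 kcal/mol and four in five fall between -1.8 kcal/mol and +3.6 kcal/mol; for any such step of a class not counted here: add 0.7 kcal/mol to its electronic reaction energy; margin 2.9 kcal/mol. In this one class 38 steps are counted: median correction +3.4 kcal/mol, four fifths of them between +2.9 kcal/mol and +3.9 kcal/mol; this step's own correction lies inside that range. Knowing the class sharpens the estimate: add 3.4 kcal/mol to the electronic reaction energy of a further step to reach the one in free energy, margin 0.5 kcal/mol, that range's farthest reach from its median; the two margins come from how far the corrections scatter; the error of the level itself is in neither. For this step the count of molecules alone leads to -20.7 kcal/mol, the calculation to -18.2 kcal/mol: a gap of 2.5 kcal/mol, inside the count's margin of 2.9 kcal/mol. With the class's median instead, -21.4 kcal/mol plus 3.4 kcal/mol makes -18.0 kcal/mol, 0.2 kcal/mol away from the computed -18.2 kcal/mol, inside the class's margin of 0.5 kcal/mol; on this step the class's rule is the closer of the two.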